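Which bonds have to be made and which broken in `N[CH2:7][CH2:1][OH:5].C[C:2](C)=[NH:3]>>[O:5]=[CH2:1].C[C:2](C)([NH2:3])[CH2:7]N`? Two bonds have to be made: C7-C2 forms, and N3-H5 forms. Two have to be broken: C1-C7 breaks, and O5-H5 breaks. Two more change in order: C1-O5 rises to a double bond, and C2-N3 drops to a single bond. Read along the drawn atoms, the amino alcohol hands its carbon C7, with the amino group on it, to the imine carbon C2, and hands its hydrogen H5 to the imine nitrogen N3. What remains of the alcohol is C1 and O5, a separate molecule.

The calculation treats all these changes as one step with one saddle point. At that saddle point the reacting atoms form a ring of six atoms. The saddle point and the minima on both sides were optimised at B3LYP-D3(BJ)/def2-SVP, and every other level here is a single point on those geometries.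

A careful reader now has to ask three things. What does each other level do to the barrier? How high is the barrier at each level? And what is the energy of the two sides at each level? A barrier is a barrier at some level, so each number here has to carry its level with it. Unless something else is named, an energy here is an electronic energy at B3LYP-D3(BJ)/def2-SVP in the gas phase, and a barrier is counted from the separated molecules.

Take the shifts in turn, one functional after another. The opening level shares its basis set with the level of the geometry. Set against B3LYP-D3(BJ)/def2-SVP, B3LYP/def2-SVP//B3LYP-D3(BJ)/def2-SVP raises the barrier, counted from the separated molecules, by 8.1 kcal/mol, both in electronic energy in the gas phase. The next level changes both the functional and the basis set. Set against B3LYP-D3(BJ)/def2-SVP, M06-2X/def2-TZVP//B3LYP-D3(BJ)/def2-SVP raises the barrier, counted from the separated molecules, by 11.0 kcal/mol, both in electronic energy in the gas phase. The remaining level keeps that basis set and changes the functional once more. Set against B3LYP-D3(BJ)/def2-SVP, ωB97M-V/def2-TZVP//B3LYP-D3(BJ)/def2-SVP raises the barrier, counted from the separated molecules, by 11.7 kcal/mol, both in electronic energy in the gas phase.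

So much for the shifts; how high is the barrier itself at each level, in that same order? The saddle point carries a 57.0 kcal/mol barrier in electronic energy above the separated molecules at B3LYP-D3(BJ)/def2-SVP in the gas phase. The opening single point yields a 65.1 kcal/mol barrier in electronic energy above the separated molecules at B3LYP/def2-SVP//B3LYP-D3(BJ)/def2-SVP in the gas phase. The next one comes out with a 68.0 kcal/mol barrier in electronic energy above the separated molecules at M06-2X/def2-TZVP//B3LYP-D3(BJ)/def2-SVP in the gas phase. The remaining one gives a 68.7 kcal/mol barrier in electronic energy above the separated molecules at ωB97M-V/def2-TZVP//B3LYP-D3(BJ)/def2-SVP in the gas phase.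

The saddle point is one question, and the end of the step is another. What separates the diamine's side of the arrow from the side that started? The step as drawn has a reaction energy in electronic energy between the separate, relaxed molecules of the two sides at B3LYP-D3(BJ)/def2-SVP in the gas phase that comes to 3.1 kcal/mol. The opening single point yields a reaction energy in electronic energy between the separate, relaxed molecules of the two sides at B3LYP/def2-SVP//B3LYP-D3(BJ)/def2-SVP in the gas phase that comes to 5.9 kcal/mol. Next stands a reaction energy in electronic energy between the separate, relaxed molecules of the two sides at M06-2X/def2-TZVP//B3LYP-D3(BJ)/def2-SVP in the gas phase that comes to 4.8 kcal/mol. The remaining single point brings a reaction energy in electronic energy between the separate, relaxed molecules of the two sides at ωB97M-V/def2-TZVP//B3LYP-D3(BJ)/def2-SVP in the gas phase that comes to 3.7 kcal/mol.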